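Start with the groups that the structures carry at the reacting atoms, as drawn in `C/[CH:3]=[CH:5]/C(=[OH+])[CH:2]=[CH2:8]>>C[C@H:3]1[CH2:8][CH+:2]C(O)=[CH:5]1`. On the left, C3 bears a methyl group and one hydrogen and is doubly bonded to C5. C5 bears one hydrogen and is joined to the central carbon, which carries the oxygen. That oxygen is doubly bonded to the central carbon, holds one hydrogen and bears the formal positive charge. On the other side of the central carbon stands C2, with one hydrogen, doubly bonded to C8, a methylene end. As drawn, from left to right, this step is a Nazarov cyclisation.

What is the molecule on the left? It is a ketone protonated on oxygen, with one carbon-carbon double bond on each side of the central carbon. One arm is a propenyl arm that ends in C3, and the other is a vinyl arm that ends in C8. At the arm ends, C3 carries the methyl group and C8 carries two hydrogens.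

Which atoms meet? The two arm ends do, C3 and C8. C8-C3 forms, and it is the one new bond of the step. No bond breaks outright. C8-C2 drops to a single bond, and C5-C3 drops to a single bond.

What stands on the right? The product is a five-membered carbon ring. Going round it from C3, the ring passes through C8, C2, the carbon bearing the hydroxyl group and C5, and then closes back on C3. C3 still bears its methyl group and one hydrogen, and it is a stereocentre as drawn. C8 is now a ring methylene joined to C3 and C2. C5 bears one hydrogen and is doubly bonded to the carbon that bears the hydroxyl group.

Where does the formal charge stand on each side? On the left it stands on the oxygen, and on the right it stands on C2, which holds one hydrogen. The carbon-oxygen bond is drawn double on the left and single on the right.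

A bond's progress is the share made of its change in Wiberg bond order from end to end of the path; the energies, electronic, in the gas phase, at B3LYP-D3(BJ)/def2-SVP, count from the minimum at the reactant end of the path. The step has a barrier of 21.1 kcal/mol and a reaction energy of +4.6 kcal/mol. At the saddle point C8-C3 measures 2.03 Å (bond order 0.48).

At the saddle point the forming bond has come 47% of its way; its class, 34 steps computed alike, has a median of 45%, with eight of ten from 36% to 51%: this step lies inside that span. Cut in two at their median reaction energy, -2.8 kcal/mol, these steps part so: the half with the lower reaction energies has its saddle points at a median of 38%, the other half at 48%: in this class the bonds have come less far at the saddle points of the steps with the lower reaction energies; this step is of the half with the higher reaction energies. Three classes computed alike, in the order of their median reaction energies, each with that median and with the median of how far the bonds have come at its saddle points: a 1,3-dipolar cycloaddition of a nitrile oxide to an alkyne, 118 steps: -76.2 kcal/mol, 18%; a propargyl Claisen-type [3,3]-sigmatropic rearrangement to an allene, 120 steps: -24.9 kcal/mol, 38%; this step's class, 34 steps: -2.8 kcal/mol, 45%.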